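In `C=[CH:3][C:8](=C)[N:7]=[C:5](C)C>>C=[CH:3][N+:7](=[C:5](C)C)[C-:8]=C` the bond to be made is C3-N7 and the bond to be broken is C8-C3. This step is classed by the bonds that change in it: a carbon-nitrogen bond forms and a carbon-carbon bond breaks; the other members are steps that start from one molecule, taken from two public data sets and computed anew, that share this pattern. The class takes in which changing bonds share an atom and leaves out all else in a structure; in size the members go up to 10 non-hydrogen atoms. The reactant is an open-chain diene that carries an imine nitrogen on one of its inner carbons. C3 and C8 are those two inner carbons, joined by the single bond C8-C3. Each of them also holds a double bond to a methylene end; C3 bears one hydrogen and C8 bears none. The third bond at C8 goes to N7, which has no hydrogen and is joined by a double bond to C5. C5 carries two methyl groups. C8 and N7 are direct neighbours, and the unit that changes its place is the vinyl group made up of C3, its hydrogen and its methylene end: it leaves C8 and takes a place on N7, one atom along the chain. New in the product is the C3-N7 bond. N7 now has three carbon neighbours, C3, C5 and C8, and bears a formal positive charge. C8 keeps its methylene end and its link to N7, has no hydrogen, and bears a formal negative charge. Both barriers are electronic energies in the gas phase, counted from the minimum at the reactant end of the path, on geometries from B3LYP-D3(BJ)/def2-SVP. +0.4 kcal/mol: by so much this step's barrier moves from B3LYP/def2-SVP, 84.9 kcal/mol, to B3LYP-D3(BJ)/def2-SVP, 85.3 kcal/mol. The 297 steps of its class computed alike show -0.3 kcal/mol in the median for that change, eight of ten between -1.0 kcal/mol and +0.4 kcal/mol: this step lies at the upper edge of that span. The class's median move is small, -0.3 kcal/mol, so it is the allowance that counts; take the barrier at B3LYP/def2-SVP of a next step computed alike and add the median of its class; the barrier at B3LYP-D3(BJ)/def2-SVP should lie within 0.7 kcal/mol of that: the sum lay that near in eight of ten or more of the steps counted. With nothing added this step's barrier at B3LYP/def2-SVP lies 0.4 kcal/mol from the one at B3LYP-D3(BJ)/def2-SVP; the class's median brings it to 84.6 kcal/mol, which is 0.7 kcal/mol off: within the allowance; here the barrier at B3LYP/def2-SVP taken as it is lies nearer than the sum. This step is itself among the 297 steps counted.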